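The ring in which the bonds change has five atoms at the transition state, and the reaction as drawn shows which ones they are: `CC(C)/[CH:1]=[S+:9]/[O-:5].C[C:6](C)=[CH:2]OC(F)(F)F>>CC(C)[C@@H:1]1[S:9][O:5][C:6](C)(C)[C@@H:2]1OC(F)(F)F`. On the left stands `CC(C)/[CH:1]=[S+:9]/[O-:5]`, and what I look at there is a chain of three atoms: C1, S9 and O5. C1 carries an isopropyl group and one hydrogen. It is joined to S9 by a double bond, and S9 is joined to O5 by a single bond. S9 is drawn with a formal plus charge and O5 with a formal minus charge. The partner is `C[C:6](C)=[CH:2]OC(F)(F)F`, an alkene with its double bond between C2 and C6. C6 carries two methyl groups. C2 carries one hydrogen and an oxygen that bears the trifluoromethyl group.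

I read this as a cycloaddition. C1 and O5 are the two ends of the chain, and C2 and C6 are the two ends of the alkene. C1 pairs with C2, and O5 pairs with C6, the carbon with the two methyl groups. C1-C2 forms and O5-C6 forms. C1-S9 drops to a single bond, and C2-C6 drops to a single bond. S9-O5 is drawn as a single bond on both sides of the arrow.

The product is `CC(C)[C@@H:1]1[S:9][O:5][C:6](C)(C)[C@@H:2]1OC(F)(F)F`. Walking round its ring, I go from C1 to S9, on to O5, C6 and C2, and back to C1, with sulfur and oxygen as neighbours. The isopropyl group stays on C1, the two methyl groups stay on C6, and the trifluoromethyl-bearing oxygen stays on C2. The formal charges of the left side are gone, and C1 and C2 are drawn as defined stereocentres. The transition state for this step is the endo one. How high is the pass into that ring?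

No structure was relaxed in a solvent: each number there rests on single points at the gas-phase geometries and is set against the gas phase; energies are electronic, at B3LYP-D3(BJ)/def2-SVP, the barrier counted from the complex of the two partners; 0.5 kcal/mol or less counts as about the same. For this step the calculation gives a barrier of 17.1 kcal/mol in the gas phase. The conductor-like model raises the barrier by 0.3 kcal/mol in acetonitrile and raises it by 0.2 kcal/mol in toluene: both count as about the same as in the gas phase. SMD lowers the barrier by 0.1 kcal/mol in acetonitrile and leaves it unchanged to the tenth of a kcal/mol in toluene: both count as about the same as in the gas phase. Which of the two continuum models is used, the conductor-like one or SMD, moves the barrier by no more than 0.5 kcal/mol for either solvent. The charges are IAO charges. The labelled atoms are C1, S9 and O5 of the sulfur compound and C2 and C6 of the alkene, and at them C1-C2 and O5-C6 form and C1-S9 and C2-C6 drop to single bonds, with S9-O5 drawn as a single bond throughout. At the transition state the labelled atoms bear 0.33 e less charge, signs aside, than at the reactant end of the path. Of every 100 steps computed alike whose labelled atoms bear over 0.10 e less charge, signs aside, at the transition state, acetonitrile in the conductor-like model lowers the barrier in 31, leaves it about the same in 35 and raises it in 34: this step is one of the 35 with about the same barrier; in SMD acetonitrile leaves this step's barrier about the same.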